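`Fc1ccc([C:2]#[N+:5][O-:7])cc1.C[C:4]#[C:3]CO`

Which bonds between C2, C3, C4, N5 and O7 have to be made and broken in `Fc1ccc([C:2]#[N+:5][O-:7])cc1.C[C:4]#[C:3]CO>>C[c:4]1[o:7][n:5][c:2](-c2ccc(F)cc2)[c:3]1CO`, and what barrier do two kinds of calculation give for this step?

As drawn, from left to right, this step is a 1,3-dipolar cycloaddition of a nitrile oxide to an alkyne.

The two bonds to be made are C2-C3 and O7-C4. No bond breaks outright. C2-N5 is a triple bond in the nitrile oxide and a ring bond in the product, and C3-C4 is a triple bond in the alkyne and a ring bond in the product. N5-O7 is a single link in the nitrile oxide and a ring bond in the product.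

The nitrile oxide holds its three reacting atoms in a row: C2 is triply bonded to N5, and N5 is singly bonded to O7. N5 bears the formal positive charge and O7 the formal negative charge. C2 carries a phenyl ring with a fluorine atom para to the point of attachment. The alkyne holds its two reacting atoms in the triple bond between C3 and C4. C4 bears a methyl group and C3 a hydroxymethyl group, and the hydroxyl group takes no part in the bond changes. The two ends of the alkyne differ, and the labels pair them: C2 meets the carbon with the hydroxymethyl group, and O7 meets the carbon with the methyl group. At the saddle point the reacting atoms C2, N5, O7, C4 and C3 form a ring of five atoms.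

In the product N5 and O7 are uncharged members of a new five-membered isoxazole ring, with the fluorophenyl group on C2, the hydroxymethyl group on C3 and the methyl group on C4.

Both barriers are electronic energies in the gas phase, counted from the separated molecules, on geometries from B3LYP-D3(BJ)/def2-SVP.

At B3LYP/def2-SVP this step's barrier is 18.6 kcal/mol, at B3LYP-D3(BJ)/def2-SVP 11.1 kcal/mol: a move by -7.5 kcal/mol.

That move has a median of -6.8 kcal/mol in its class (111 steps computed alike) and runs from -8.5 kcal/mol to -5.2 kcal/mol in eight of ten: this step lies inside that span.

In eight of ten or more of these steps the class's median, added to the barrier at B3LYP/def2-SVP, gave the barrier at B3LYP-D3(BJ)/def2-SVP to within 1.7 kcal/mol: on a next step of the class computed alike allow for that much.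

This step's own sum, 11.8 kcal/mol, misses its barrier at B3LYP-D3(BJ)/def2-SVP by 0.7 kcal/mol: within the allowance; with nothing added the two barriers lie 7.5 kcal/mol apart; this step is itself among the 111 steps counted.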